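A: Start from the drawing, `c1ccc(/[CH:6]=[CH:1]/[CH2:3][O:8][C:7]#[N:4])nc1`. C6 carries the pyridyl ring and is doubly bonded to C1. C1 is joined to the methylene carbon C3, and C3 holds O8 of the cyanate group, whose far end is N4.
B: Which bonds change on the way to `c1ccc([C@H:6]([N:4]=[C:7]=[O:8])[CH:1]=[CH2:3])nc1`?
A: N4-C6 forms and O8-C3 breaks. C3-C1 rises to a double bond, C1-C6 drops to a single bond, and the cyanate group turns into an isocyanate group, as C7-N4 drops from a triple to a double bond and O8-C7 rises to a double bond. The reacting atoms form a ring of six atoms at the transition state.
B: What would one expect from that alone?
A: The forecaster reasoned that no charges need to separate completely and that no fragment leaves. It thought that the cyanate nitrogen should take up the new bond easily. The pyridyl ring on C6 was expected to stabilise a polarised transition state, so the barrier should lie at the easy end of its class.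
B: And the energy of reaction?
A: The forecaster judged the isocyanate group the more stable one, so the step should release energy. It expected a price for the conjugation between alkene and pyridyl ring that would disappear, and for a terminal vinyl group that should be the poorer alkene.
B: State the convention before any value.
A: For what follows, barriers are counted from the reactant at its lowest located minimum; unless something else is named they are given in electronic energy, in the gas phase, at ωB97M-V/def2-TZVP//B3LYP-D3(BJ)/def2-SVP. The saddle point then stands at a barrier in electronic energy above the reactant at its lowest located minimum at ωB97M-V/def2-TZVP//B3LYP-D3(BJ)/def2-SVP in the gas phase that comes to 18.5 kcal/mol.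
B: How does that sit beside the estimate?
A: The blind forecast of 21.0 kcal/mol for the barrier in electronic energy above the reactant at its lowest located minimum at ωB97M-V/def2-TZVP//B3LYP-D3(BJ)/def2-SVP in the gas phase came out 2.5 kcal/mol too high. On the energy between the two sides, the blind forecast of -17.0 kcal/mol for the reaction energy in electronic energy between the separate, relaxed molecules of the two sides at ωB97M-V/def2-TZVP//B3LYP-D3(BJ)/def2-SVP in the gas phase came out 7.2 kcal/mol too high.
B: Now change the kind of energy.
A: With zero-point energy, going from electronic energy to electronic energy with zero-point energy at B3LYP-D3(BJ)/def2-SVP in the gas phase lowers the barrier, counted from the reactant at its lowest located minimum, by 1.3 kcal/mol. One kind further, going from electronic energy to enthalpy at B3LYP-D3(BJ)/def2-SVP in the gas phase lowers the barrier, counted from the reactant at its lowest located minimum, by 1.6 kcal/mol.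
B: And free energy?
A: There, going from electronic energy to free energy (harmonic, 1 atm) at B3LYP-D3(BJ)/def2-SVP in the gas phase moves the barrier, counted from the reactant at its lowest located minimum, by 0.1 kcal/mol, which counts as about the same.
B: The standard state of a dissolved species is a fixed concentration of one mole per litre in place of a fixed gas pressure. Does it matter here?
A: In that convention the calculation arrives at a barrier in free energy (harmonic, 1 M) above the reactant at its lowest located minimum at ωB97M-V/def2-TZVP//B3LYP-D3(BJ)/def2-SVP in the gas phase that comes to 18.4 kcal/mol.
B: The low modes, then.
A: Treating them so leaves a barrier in free energy (low modes after Grimme, 1 atm) above the reactant at its lowest located minimum at ωB97M-V/def2-TZVP//B3LYP-D3(BJ)/def2-SVP in the gas phase that comes to 17.9 kcal/mol.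
B: And the other starting point?
A: From there the optimised path has a barrier in electronic energy above the minimum at the reactant end of the path at ωB97M-V/def2-TZVP//B3LYP-D3(BJ)/def2-SVP in the gas phase that comes to 18.5 kcal/mol.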